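`CO[CH2:5][C:2]1([Se@:4](C)=[O:9])CCCC1`

Which bonds have to be made and broken, H5-O9, H5-C5 and C2-Se4, you read from the reaction as drawn: `CO[CH2:5][C:2]1([Se@:4](C)=[O:9])CCCC1>>CO[CH:5]=[C:2]1CCCC1.C[Se:4][OH:9]`. The step drawn here, read from left to right, is a selenoxide syn elimination. Start with the reactant, `CO[CH2:5][C:2]1([Se@:4](C)=[O:9])CCCC1`. It is built on a saturated five-membered carbon ring. What sits on C2, the ring carbon that reacts? Two substituents, Se4 and C5, and no hydrogen. Se4 carries a methyl group and O9, which is drawn with a double bond to selenium. And C5? It is a side-chain carbon bearing a methoxy group and two hydrogens, one of them H5. Now follow that hydrogen: it moves from C5 to O9, so H5-C5 breaks and H5-O9 forms. C2-Se4 breaks in the same step, and C5-C2 rises to a double bond. What do you get? Two molecules. One, `CO[CH:5]=[C:2]1CCCC1`, has the new double bond running from the ring carbon C2 out to C5, which now bears the methoxy group and one hydrogen. In the other, `C[Se:4][OH:9]`, Se4 bears the methyl group and a single bond to O9, and O9 bears the former H5. The geometries come from B3LYP-D3(BJ)/def2-SVP; the barriers, electronic energies in the gas phase, count from the reactant at its lowest located minimum. +0.3 kcal/mol: by so much this step's barrier moves from M06-2X/def2-TZVP, 29.8 kcal/mol, to ωB97M-V/def2-TZVP, 30.1 kcal/mol. In its class 151 steps are computed alike, median move +0.7 kcal/mol; between +0.4 kcal/mol and +1.1 kcal/mol fall eight of ten moves: this step lies under the lower end of that span. The class's median added to the barrier at M06-2X/def2-TZVP estimates the barrier at ωB97M-V/def2-TZVP for a next step computed alike, 0.4 kcal/mol being the allowance: for eight of ten or more of the counted steps the allowance was enough. Left as they are, this step's two barriers are 0.3 kcal/mol apart; once the median is added the distance is 0.4 kcal/mol (the sum: 30.5 kcal/mol): within the allowance; here the barrier at M06-2X/def2-TZVP taken as it is lies nearer than the sum; that allowance is the span's longer side from the median: a step can lie beyond the end nearer the median and within the allowance. None of the 151 steps counted is this step.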